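Before any energy, what can the structures themselves tell? In `C[C:9]#[N+:3][CH2-:2].c1cncc([C:4]#[CH:8])c1>>C[C:9]1=[N:3][CH2:2][CH:8]=[C:4]1c1cccnc1`, a methyl group sits on C9, N3 stands between C9 and C2, and C2 is a bare methylene end with two hydrogens. On the alkyne, C4 carries the pyridine ring and C8 carries one hydrogen. So C9 and C2, the two carbons flanking N3, each take one alkyne carbon: C9-C4 forms, C2-C8 forms, and a five-membered ring closes in the product. C4-C8, drawn triple in the alkyne, is drawn double in the product, and C9-N3 likewise goes from triple to double. As drawn, from left to right, this step is a 1,3-dipolar cycloaddition of a nitrile ylide to an alkyne.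

A sceptic wants to know what stands behind any barrier quoted for this step. The saddle point and the minima on both sides were optimised at B3LYP-D3(BJ)/def2-SVP; every other level in what comes is a single point on those geometries. What has to be known, then? How high is the barrier? And how much of that figure belongs to the level that delivers it? What follows is electronic energy at B3LYP-D3(BJ)/def2-SVP in the gas phase, with each barrier counted from the separated molecules, wherever nothing else is named.

Take the shifts first, each counted from the level of the geometry. What does the dispersion term contribute on its own? At B3LYP-D3(BJ)/def2-SVP, in electronic energy, the D3(BJ) dispersion term lowers the barrier, counted from the separated molecules, by 6.8 kcal/mol. What happens when the basis set alone is exchanged? In electronic energy in the gas phase, the change from B3LYP-D3(BJ)/def2-SVP to B3LYP-D3(BJ)/6-31G(d)//B3LYP-D3(BJ)/def2-SVP lowers the barrier, counted from the separated molecules, by 1.1 kcal/mol. A different functional comes next, and the question has to be put with two basis sets. What does the first of them do? In electronic energy in the gas phase, the change from B3LYP-D3(BJ)/def2-SVP to ωB97X-D/6-311+G(d,p)//B3LYP-D3(BJ)/def2-SVP raises the barrier, counted from the separated molecules, by 3.0 kcal/mol. And the second? In electronic energy in the gas phase, the change from B3LYP-D3(BJ)/def2-SVP to ωB97X-D/def2-TZVP//B3LYP-D3(BJ)/def2-SVP raises the barrier, counted from the separated molecules, by 4.1 kcal/mol.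

How high, then, is the barrier at each of these levels? Level after level on the same structures (the saddle point and the minima on both sides, from B3LYP-D3(BJ)/def2-SVP), the barrier in electronic energy above the separated molecules in the gas phase reads 3.5 kcal/mol at B3LYP-D3(BJ)/def2-SVP, 10.3 kcal/mol at B3LYP/def2-SVP, 2.4 kcal/mol at B3LYP-D3(BJ)/6-31G(d), 6.5 kcal/mol at ωB97X-D/6-311+G(d,p) and 7.6 kcal/mol at ωB97X-D/def2-TZVP.

Now the other end of the path. How much energy lies between the two sides of the reaction as drawn? The figure to start from is a reaction energy of -92.4 kcal/mol between the separate, relaxed molecules of the two sides, in electronic energy at B3LYP-D3(BJ)/def2-SVP in the gas phase. With the dispersion term removed, the calculation has a reaction energy of -85.0 kcal/mol between the separate, relaxed molecules of the two sides, in electronic energy at B3LYP/def2-SVP//B3LYP-D3(BJ)/def2-SVP in the gas phase. Next in the same order stands a reaction energy of -96.5 kcal/mol between the separate, relaxed molecules of the two sides, in electronic energy at B3LYP-D3(BJ)/6-31G(d)//B3LYP-D3(BJ)/def2-SVP in the gas phase. Then come a reaction energy of -97.3 kcal/mol between the separate, relaxed molecules of the two sides, in electronic energy at ωB97X-D/6-311+G(d,p)//B3LYP-D3(BJ)/def2-SVP in the gas phase and a reaction energy of -95.8 kcal/mol between the separate, relaxed molecules of the two sides, in electronic energy at ωB97X-D/def2-TZVP//B3LYP-D3(BJ)/def2-SVP in the gas phase.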